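`[H]/N=[C:5](\N[C:9](C)=[O:4])[CH:1]=O`

Which groups sit at the reacting atoms? C5 bears an imine nitrogen with its hydrogen, the formyl carbon C1 and an amide nitrogen. That amide nitrogen also bears C9, the carbonyl carbon of an acetyl group, whose oxygen is O4 and whose methyl group stands on C9.

The reaction as drawn is `[H]/N=[C:5](\N[C:9](C)=[O:4])[CH:1]=O>>[H]/N=[C:5]1\N[C@:9]1(C)[O:4][CH:1]=O`. The bonds that change in this step: a carbon-carbon bond forms, a carbon-oxygen bond forms, a carbon-carbon bond breaks and a carbon-oxygen double bond becomes a single bond; the members of its class, steps that start from one molecule, drawn from two public data sets and recomputed here, share this pattern. In the steps of one class the same bonds change and the same ones share an atom; the members have at most 10 non-hydrogen atoms.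

What is the starting molecule? It is an open chain with no ring, and it carries two carbonyl groups, the formyl group at C1 and the acetyl group at C9.

Which bonds change between which atoms? C5-C1 breaks, which takes the formyl carbon off C5. C1-O4 forms, joining that carbon to the acetyl oxygen, and C9-O4 drops to a single bond. C9-C5 forms between the two carbons that the amide nitrogen already links. At the saddle point C1, C5, C9 and O4 are the ring of four reacting atoms.

What is new in the product? It has a three-membered ring of C5, C9 and the former amide nitrogen, and a formate ester on that ring through O4. C9 now bears the methyl group, O4, C5 and the ring nitrogen; C5 bears the imine nitrogen, the ring nitrogen and C9; C1 bears its hydrogen, its carbonyl oxygen and O4.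

In this class one molecule passes through the saddle point; level, geometries and harmonic frequencies: B3LYP-D3(BJ)/def2-SVP, gas phase; both barriers count from the minimum at the reactant end of the path. The energy that vibrations keep at absolute zero, the zero-point energy, differs between starting point and saddle point: that difference is added to the electronic barrier. This step has an electronic barrier of 92.4 kcal/mol; with zero-point energy it stands at 89.9 kcal/mol: a correction of -2.5 kcal/mol. Over 118 counted steps of the class: a median correction of -2.3 kcal/mol, -3.8 kcal/mol to -1.5 kcal/mol for four in five; this step's correction lies inside that range. With only the electronic barrier of a further step in hand: take off 2.3 kcal/mol, keep 1.5 kcal/mol as margin; at least four of five counted steps lay inside. The rule's answer for this step is 90.1 kcal/mol, the calculated barrier 89.9 kcal/mol; they part by 0.2 kcal/mol: inside the margin.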